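Bonds to make and bonds to break, by atom label, are the place to start, and the drawing carries them: `CC(=O)[C:7]#[N+:2][O-:5].COC[C:6](C)=[S:4]>>COC[C@:6]1(C)[O:5][N:2]=[C:7](C(C)=O)[S:4]1`. As drawn, from left to right, this step is a 1,3-dipolar cycloaddition of a nitrile oxide to a thiocarbonyl group. Two bonds are new on the product side: C7-S4 and O5-C6. No bond is gone outright; what is lost is multiple-bond character. S4-C6, the double bond of the thioketone, drops to a single bond. C7-N2 is drawn as a triple bond on the left and as a double bond on the right. The nitrile oxide has an acetyl group on C7, a formal plus charge on N2 and a formal minus charge on O5. In the thioketone, C6 carries a methyl group and a methoxymethyl group besides S4. On the right stands one neutral molecule, built around a ring of five atoms that runs C6, O5, N2, C7, S4 and back to C6. In that ring, C6 is bonded to both O5 and S4 and still carries its methyl and methoxymethyl groups. It is a stereocentre, and the drawing shows one of its two mirror forms. The acetyl group stands outside the ring, on C7.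
Reaction energies are differences between the separate, relaxed molecules of the two sides; only the level of the energy changes: the geometries are those of B3LYP-D3(BJ)/def2-SVP; all energies are electronic energies in the gas phase. For this step the calculation gives a reaction energy of -44.6 kcal/mol at B3LYP-D3(BJ)/def2-SVP and of -51.7 kcal/mol at ωB97M-V/def2-TZVP; the shift is -7.1 kcal/mol. Over 71 counted steps of this class, the shift has a median of -7.5 kcal/mol, eight of ten from -9.4 kcal/mol to -6.5 kcal/mol; this step is among those counted and lies inside that span. Given a further step of the class, the class's rule gives its reaction energy at ωB97M-V/def2-TZVP as the one at B3LYP-D3(BJ)/def2-SVP less 7.5 kcal/mol, allowing 1.9 kcal/mol, that span's farthest reach from its median; that margin is on the change of level alone. For this step the rule yields -44.6 kcal/mol less 7.5 kcal/mol, that is -52.1 kcal/mol; at ωB97M-V/def2-TZVP the calculation gives -51.7 kcal/mol; the difference, 0.4 kcal/mol, is inside the margin.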